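A: Start with what is drawn, the anion `[O:3]=[C:2]([N-:4][Br:8])[c:7]1ncco1`. Its carbonyl carbon C2 carries the oxygen O3 and the negatively charged nitrogen N4, and N4 carries the bromine Br8.

B: And the other group on C2?

A: It is joined through C7, a carbon of an oxazole ring, set between the ring oxygen and the ring nitrogen.

B: Where does this anion go?

A: The step as drawn is `c1co[c:7]([C:2](=[O:3])[N-:4][Br:8])n1>>c1co[c:7]([N:4]=[C:2]=[O:3])n1.[Br-:8]`.

A: As drawn, from left to right, this step is a Hofmann rearrangement of an N-haloamide anion to an isocyanate and a halide ion.

B: Which bonds change on the way?

A: C7-N4 forms, C7-C2 breaks and N4-Br8 breaks. C2-N4 rises to a double bond, and Br8 leaves as bromide.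

B: What would one expect for the barrier from the structures alone?

A: The forecaster reasoned that C7 is electron-poor between its ring oxygen and ring nitrogen, and that it would migrate reluctantly. That should raise the barrier. The forecaster argued that the departing bromide and the anionic nitrogen would work against that. The forecaster thought that the polar medium would stabilise the charge-separated transition state.

B: And what would one expect for the products?

A: The forecaster reasoned that a weak nitrogen-bromine bond and a carbon-carbon single bond would give way to a strong carbon-nitrogen bond and the cumulated system. A well-solvated bromide should help too. The products should end below the reactant.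

B: Now the calculation. How high is the saddle point?

A: In what follows, energies are given in electronic energy at ωB97M-V/def2-TZVP//B3LYP-D3(BJ)/ma-def2-SVP (with p functions on hydrogen) in a conductor-like polarizable continuum model of water, unless something else is named, and a barrier is counted from the reactant at its lowest located minimum; the geometries were optimised in that medium too. The calculation arrives at a barrier in electronic energy above the reactant at its lowest located minimum at ωB97M-V/def2-TZVP//B3LYP-D3(BJ)/ma-def2-SVP (with p functions on hydrogen) in a conductor-like polarizable continuum model of water that comes to 25.0 kcal/mol.

B: How does that stand against the forecast?

A: The blind forecast of 19.0 kcal/mol for the barrier in electronic energy above the reactant at its lowest located minimum at ωB97M-V/def2-TZVP//B3LYP-D3(BJ)/ma-def2-SVP (with p functions on hydrogen) in a conductor-like polarizable continuum model of water was 6.0 kcal/mol too low.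

B: That is the bare electronic energy. What is the next kind?

A: Next on the ladder stands a barrier in electronic energy with zero-point energy above the reactant at its lowest located minimum at ωB97M-V/def2-TZVP//B3LYP-D3(BJ)/ma-def2-SVP (with p functions on hydrogen) in a conductor-like polarizable continuum model of water that comes to 23.4 kcal/mol. The enthalpy of activation is the heat content of the saddle point minus that of the reactant, with the zero-point and thermal vibrational terms included. For this step the computed value is a barrier in enthalpy above the reactant at its lowest located minimum at ωB97M-V/def2-TZVP//B3LYP-D3(BJ)/ma-def2-SVP (with p functions on hydrogen) in a conductor-like polarizable continuum model of water that comes to 23.6 kcal/mol.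

B: And free energy?

A: The harmonic treatment yields a barrier in free energy (harmonic, 1 atm) above the reactant at its lowest located minimum at ωB97M-V/def2-TZVP//B3LYP-D3(BJ)/ma-def2-SVP (with p functions on hydrogen) in a conductor-like polarizable continuum model of water that comes to 23.3 kcal/mol. With the low modes after Grimme, the step has a barrier in free energy (low modes after Grimme, 1 atm) above the reactant at its lowest located minimum at ωB97M-V/def2-TZVP//B3LYP-D3(BJ)/ma-def2-SVP (with p functions on hydrogen) in a conductor-like polarizable continuum model of water that comes to 23.1 kcal/mol.

B: What of the standard state?

A: The harmonic count on the other standard state stands at a barrier in free energy (harmonic, 1 M) above the reactant at its lowest located minimum at ωB97M-V/def2-TZVP//B3LYP-D3(BJ)/ma-def2-SVP (with p functions on hydrogen) in a conductor-like polarizable continuum model of water that comes to 23.3 kcal/mol. The Grimme count on that state stands at a barrier in free energy (low modes after Grimme, 1 M) above the reactant at its lowest located minimum at ωB97M-V/def2-TZVP//B3LYP-D3(BJ)/ma-def2-SVP (with p functions on hydrogen) in a conductor-like polarizable continuum model of water that comes to 23.1 kcal/mol.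

B: From where is all this counted?

A: So far the count has started at the lowest minimum of the reactant. The minimum at the reactant end of the path is a starting point of its own, and from it the step has a barrier in electronic energy above the minimum at the reactant end of the path at ωB97M-V/def2-TZVP//B3LYP-D3(BJ)/ma-def2-SVP (with p functions on hydrogen) in a conductor-like polarizable continuum model of water that comes to 25.0 kcal/mol.

B: Where does the step lead?

A: The path shows a reaction energy in electronic energy between the minima at the two ends of the path at ωB97M-V/def2-TZVP//B3LYP-D3(BJ)/ma-def2-SVP (with p functions on hydrogen) in a conductor-like polarizable continuum model of water that comes to -39.3 kcal/mol. The same path also shows a reaction energy in electronic energy between the minima at the two ends of the path at B3LYP-D3(BJ)/ma-def2-SVP (with p functions on hydrogen) in a conductor-like polarizable continuum model of water that comes to -41.4 kcal/mol. The separate species show a reaction energy in electronic energy between the separate, relaxed molecules of the two sides at ωB97M-V/def2-TZVP//B3LYP-D3(BJ)/ma-def2-SVP (with p functions on hydrogen) in a conductor-like polarizable continuum model of water that comes to -36.4 kcal/mol. The blind forecast of -38.0 kcal/mol for the reaction energy in electronic energy between the separate, relaxed molecules of the two sides at ωB97M-V/def2-TZVP//B3LYP-D3(BJ)/ma-def2-SVP (with p functions on hydrogen) in a conductor-like polarizable continuum model of water was 1.6 kcal/mol too low, which counts as a hit.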